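`COC(=O)c1ccc([C:1]2=[CH:9][O:3][C:5]2(C)C)cc1>>COC(=O)c1ccc([C:1]([CH:9]=[O:3])=[C:5](C)C)cc1`

`C[C:5]1(C)[O:3][CH:9]=[C:1]1F>>C[C:5](C)=[C:1](F)[CH:9]=[O:3]`

Read from left to right, both reactions drawn here are of one class: each is a four-electron ring opening of a 2H-oxete.

What stays the same in both reactions is the ring that opens: each reactant contains a four-membered ring of three carbons and one oxygen, with one carbon-carbon double bond in it. In the 4-(methoxycarbonyl)phenyl member and in the fluoro member alike, the ring atoms run from C1 to C9, from C9 to O3, from O3 to C5 and from C5 back to C1. C1 and C9 share the double bond, C9 bears a hydrogen, and C5 carries two methyl groups. O3-C5 breaks, and no bond forms between atoms that were unconnected in the reactant. In the same step, O3-C9 rises to a double bond, C1-C5 rises to a double bond, and C9-C1 drops to a single bond.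

The one group that is changed stands on C1. In the fluoro member it is a single fluorine atom. In the 4-(methoxycarbonyl)phenyl member it is a benzene ring joined to C1, with the methyl ester group across that ring from the point of attachment. C1 is neither end of the breaking bond; it is the direct neighbour of C5, which is one end. Each product is an open-chain aldehyde: C9 and O3 make up the aldehyde group on C1, and C1 is double-bonded to C5, which still bears its two methyl groups.

Gaps of 1.0 kcal/mol or less are left uncalled; no structure is optimised anew in the solvent model: the geometries are the gas-phase ones; a barrier means, for both members, the height above the reactant at its lowest located minimum; every barrier below is an electronic energy at B3LYP-D3(BJ)/def2-SVP.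

For the 4-(methoxycarbonyl)phenyl member the barrier in the gas phase is 24.0 kcal/mol, for the fluoro member it is 25.7 kcal/mol, a gap of 1.7 kcal/mol with the 4-(methoxycarbonyl)phenyl member as the lower.

The barriers in a conductor-like polarizable continuum model of toluene are 22.8 kcal/mol for the 4-(methoxycarbonyl)phenyl member and 24.6 kcal/mol for the fluoro member; the 4-(methoxycarbonyl)phenyl member's is the lower by 1.8 kcal/mol.

Going from the gas phase to the conductor-like model of toluene, the barrier of the 4-(methoxycarbonyl)phenyl member moves by -1.2 kcal/mol, that of the fluoro member by -1.1 kcal/mol: the gap (the fluoro member's barrier less the 4-(methoxycarbonyl)phenyl member's) goes from +1.7 kcal/mol to +1.8 kcal/mol and so moves by 0.1 kcal/mol.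

Among 368 counted pairs that 264 reactions of the class form, 1.0 kcal/mol is the median size of a barrier's move and 0.2 kcal/mol that of a gap's; eight of ten gaps move by 0.5 kcal/mol or less; where the gap is called in the gas phase, in 296 pairs, the order holds in the conductor-like model of toluene in 289, turns in none and is too close to call in 7; this pair is one of those counted.

If a further pair of this class is in question, the gap in the conductor-like model of toluene is usually found within 0.5 kcal/mol of the gap in the gas phase; a single barrier is another matter: its median move, 1.0 kcal/mol, is at least twice the gap's, 0.2 kcal/mol; none of these numbers says how accurate the continuum model is.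

This pair's own move of the gap, 0.1 kcal/mol, lies within the 0.5 kcal/mol that covers eight cases of ten; the pair's order holds: the 4-(methoxycarbonyl)phenyl member has the lower barrier in the gas phase and in the conductor-like model of toluene.

How often such an estimate holds was counted on some computed cases of the class; for further cases it may hold less often.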